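`C[C@H:8]([C:9]#[N:7])[CH:2]=[O:4]`

I start with the ring in which the bonds change. At the saddle point the reacting atoms form a ring of five: H2, C2, C8, C9, N7. I trace it on the labelled reactant `C[C@H:8]([C:9]#[N:7])[CH:2]=[O:4]`. C2 is the aldehyde carbon. It carries H2 and O4. C2 is joined to C8, C8 carries the cyano group, and the cyano group is C9 with N7 at its end. So going round from H2 through C2, C8 and C9 I arrive at N7, and the ring closes where H2 meets N7.

Now the bonds, one by one. C2-H2 breaks. N7-H2 forms. C8-C2 breaks. That frees C2 and O4 as carbon monoxide, `[C-]#[O+]`. What stays is `C[CH:8]=[C:9]=[NH:7]`. In it C9-N7 drops to a double bond. C8-C9 rises to a double bond. The methyl group on C8 takes no part. I commit to this: one hydrogen moves, one carbon-carbon bond is cut, two fragments leave.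

I need an energy now, so I fix the convention. Here barriers are counted from the minimum at the reactant end of the path; unless something else is named they are given in electronic energy, in the gas phase, at B3LYP-D3(BJ)/def2-SVP. The saddle point and the minima on both sides were optimised at B3LYP-D3(BJ)/def2-SVP, and every other level is a single point on those geometries.

How high is the climb at the geometry's own level? The calculation gives a 50.6 kcal/mol barrier in electronic energy above the minimum at the reactant end of the path at B3LYP-D3(BJ)/def2-SVP in the gas phase. Where does the path end? The calculation gives a reaction energy of 23.4 kcal/mol in electronic energy between the minima at the two ends of the path at B3LYP-D3(BJ)/def2-SVP in the gas phase.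

What does the number do when the level changes? I take the same functional without its dispersion term. The calculation gives a 50.9 kcal/mol barrier in electronic energy above the minimum at the reactant end of the path at B3LYP/def2-SVP//B3LYP-D3(BJ)/def2-SVP in the gas phase. For the difference, at B3LYP-D3(BJ)/def2-SVP, in electronic energy, the D3(BJ) dispersion term moves the barrier, counted from the minimum at the reactant end of the path, by 0.3 kcal/mol, which counts as about the same. For the end of the path the calculation gives a reaction energy of 22.7 kcal/mol in electronic energy between the minima at the two ends of the path at B3LYP/def2-SVP//B3LYP-D3(BJ)/def2-SVP in the gas phase.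

Next, the other functional with the other basis set. How high is the climb there? The calculation gives a 53.6 kcal/mol barrier in electronic energy above the minimum at the reactant end of the path at ωB97M-V/def2-TZVP//B3LYP-D3(BJ)/def2-SVP in the gas phase. For the end of the path it gives a reaction energy of 20.4 kcal/mol in electronic energy between the minima at the two ends of the path at ωB97M-V/def2-TZVP//B3LYP-D3(BJ)/def2-SVP in the gas phase. Which way did the barrier move against the geometry's own level? According to the calculation, going from B3LYP-D3(BJ)/def2-SVP to ωB97M-V/def2-TZVP//B3LYP-D3(BJ)/def2-SVP, in electronic energy in the gas phase, raises the barrier, counted from the minimum at the reactant end of the path, by 3.0 kcal/mol.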